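Notes to self on the ring opening of `c1n[c:9]([NH2:7])[cH:4][nH:1]1` to `[CH-]([N+]#[C:9][NH2:7])[NH+:1]=[CH-:4]`.

Start with what sits where. The reactant is a ring of five atoms with two nitrogens. C9 carries the amino nitrogen N7 and is bonded in the ring to C4 and to an unlabelled ring nitrogen. C4 carries one hydrogen and is bonded to N1, the ring nitrogen that bears a hydrogen. The remaining ring carbon lies between the two ring nitrogens.

As drawn, C9-C4 breaks, and that is the only bond that disappears. No new bond is drawn in return, so the ring simply opens into a chain. In the drawn product C9 is triply bonded to a positively charged nitrogen and still holds N7. C4 ends up as a terminal carbon with a formal negative charge, and C4-N1 rises to a double bond, with N1 formally positive. The carbon between the two nitrogens also carries a formal negative charge. That gives four formal charges in a short chain.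

What would one expect from the drawings alone? The forecaster reasoned that a ring carbon-carbon bond is cut with nothing forming to pay for it. It reasoned that the charges of the product would be poorly spread over the chain. The forecaster thought that the amino group and N1 would give only slight help to the two ends. The barrier was therefore expected to be very costly. The forecaster argued that the transition state should look like the costly open chain, so it should come late. It also expected the cleavage and the rearrangement of the multiple bonds to go as one continuous motion, so one stage should suffice.

Conventions for what comes next: energies are given in electronic energy at B3LYP-D3(BJ)/def2-SVP in the gas phase, unless something else is named, and a barrier is counted from the minimum at the reactant end of the path. Also, bond orders are Wiberg bond orders in the IAO basis.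

Now walk the path from the ring end, watching the distance between C9 and C4 and what the stretch costs. The calculation finds that at 25% of the stretch of the path in which the bonds change the electronic energy at B3LYP-D3(BJ)/def2-SVP in the gas phase is 60.1 kcal/mol above the minimum at the reactant end of the path, with C9-C4 at 1.80 Å (bond order 1.11).

Next thing to look at is the region around the top, where the ring is already open in all but name. There the calculation finds that at 75% of that stretch the energy is 96.9 kcal/mol, with C9-C4 at 2.50 Å (bond order 0.32).

Where is the saddle point itself? According to the calculation, the transition state comes at 70% of the stretch of the path in which the bonds change. On that question of position, the blind forecast that the transition state would be late holds: judged by how far the bond changes have come, the transition state is late.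

How many stages does the walk have? On the shape of the path, the forecast that the path would run in one stage holds: the path runs in one stage.

How high is the top? The calculation gives a barrier of 97.2 kcal/mol in electronic energy above the minimum at the reactant end of the path at B3LYP-D3(BJ)/def2-SVP in the gas phase. On the same geometries the second level gives a barrier of 100.0 kcal/mol in electronic energy above the minimum at the reactant end of the path at ωB97M-V/def2-TZVP//B3LYP-D3(BJ)/def2-SVP in the gas phase. As for the height, the blind forecast of 72.0 kcal/mol for the barrier in electronic energy above the minimum at the reactant end of the path at B3LYP-D3(BJ)/def2-SVP in the gas phase came out 25.2 kcal/mol too low.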